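`Brc1ccc(C(c2ccc(Br)cc2)[S@H+:5][SiH2-:8])cc1`

Let us start with what sits on the board. On the left, sulfur S5 carries three things: a hydrogen, H5, then a silicon, Si8, and a carbon that bears one hydrogen and two phenyl rings, each with a bromine para to the point of attachment. S5 has a formal plus charge. Si8 has a formal minus charge and two hydrogens of its own. Here is the whole step as we draw it: `Brc1ccc(C(c2ccc(Br)cc2)[S@H+:5][SiH2-:8])cc1>>Brc1ccc(C(c2ccc(Br)cc2)[S:5][SiH3:8])cc1`

Let us compare the two sides. On the right, S5 has lost H5 and keeps its silicon and its carbon, and silicon now holds three hydrogens, with H5 among them. Both formal charges are gone. The drawing asks for two changes: the Si8-H5 bond forms and the S5-H5 bond breaks. The carbon with its two rings stands on both sides with the same neighbours.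

The step drawn here, read from left to right, is a shift of a hydrogen from sulfur to silicon in the Lewis adduct of a silylene with a single thiol molecule, the second half of the insertion into the S-H bond, computed in the gas phase.

We locate the saddle point and the minima on both sides by optimisation at B3LYP-D3(BJ)/def2-SVP, and every other level is a single point on those geometries. That leaves us two open questions. How high is the barrier for this hydrogen to cross from sulfur to silicon? And what number does each of the other levels give for this one saddle point?

A word on our footing: the level is B3LYP-D3(BJ)/def2-SVP in the gas phase, the energies are given in electronic energy and a barrier is counted from the reactant at its lowest located minimum, unless something else is named. The calculation gives a 14.7 kcal/mol barrier above the reactant at its lowest located minimum, in electronic energy at B3LYP-D3(BJ)/def2-SVP in the gas phase.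

Now we work down the list, one functional and one basis set at a time. With the dispersion term removed, the board carries a 14.2 kcal/mol barrier above the reactant at its lowest located minimum, in electronic energy at B3LYP/def2-SVP//B3LYP-D3(BJ)/def2-SVP in the gas phase. We then change the basis set and keep the functional, and we write down a 16.1 kcal/mol barrier above the reactant at its lowest located minimum, in electronic energy at B3LYP-D3(BJ)/def2-TZVP//B3LYP-D3(BJ)/def2-SVP in the gas phase. Last comes a change of functional on that basis set, with a 17.3 kcal/mol barrier above the reactant at its lowest located minimum, in electronic energy at ωB97X-D/def2-TZVP//B3LYP-D3(BJ)/def2-SVP in the gas phase.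

Next we turn to the whole step, from the adduct on the left to the neutral product on the right. We begin with a reaction energy of -45.0 kcal/mol between the reactant and the product, each at its lowest located minimum, in electronic energy at B3LYP-D3(BJ)/def2-SVP in the gas phase. With the dispersion term removed, we have a reaction energy of -43.7 kcal/mol between the reactant and the product, each at its lowest located minimum, in electronic energy at B3LYP/def2-SVP//B3LYP-D3(BJ)/def2-SVP in the gas phase. The change of basis set brings a reaction energy of -44.9 kcal/mol between the reactant and the product, each at its lowest located minimum, in electronic energy at B3LYP-D3(BJ)/def2-TZVP//B3LYP-D3(BJ)/def2-SVP in the gas phase. The change of functional brings a reaction energy of -48.0 kcal/mol between the reactant and the product, each at its lowest located minimum, in electronic energy at ωB97X-D/def2-TZVP//B3LYP-D3(BJ)/def2-SVP in the gas phase.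

Back to the barrier, and how far each level stands from the one that gave us the geometries. For the dispersion term, at B3LYP-D3(BJ)/def2-SVP, in electronic energy, the D3(BJ) dispersion term moves the barrier, counted from the reactant at its lowest located minimum, by 0.5 kcal/mol: the two values count as about the same. For the basis set, in electronic energy in the gas phase, the change from B3LYP-D3(BJ)/def2-SVP to B3LYP-D3(BJ)/def2-TZVP//B3LYP-D3(BJ)/def2-SVP raises the barrier, counted from the reactant at its lowest located minimum, by 1.4 kcal/mol. For the last line on the board, in electronic energy in the gas phase, the change from B3LYP-D3(BJ)/def2-SVP to ωB97X-D/def2-TZVP//B3LYP-D3(BJ)/def2-SVP raises the barrier, counted from the reactant at its lowest located minimum, by 2.6 kcal/mol.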